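`C1C[CH2:5][N:7]=[CH:4][O:8]1`

Two bonds have to break in this step, O8-C4 and C5-H5, and one new bond, O8-H5, forms. The starting material `C1C[CH2:5][N:7]=[CH:4][O:8]1` is a six-membered ring in which O8 is bonded to C4, C4 is doubly bonded to N7, and N7 is singly bonded to C5, the carbon that carries H5. In the product `C(C[CH:5]=[N+:7]=[CH-:4])[OH:8]` the ring is open. O8 now bears the former H5 as a hydroxyl group at the end of a carbon chain, while C5, N7 and C4 form a cumulated unit drawn with a positive formal charge on N7 and a negative one on C4. The bond N7-C5 rises to a double bond as drawn. The whole change reads `C1C[CH2:5][N:7]=[CH:4][O:8]1>>C(C[CH:5]=[N+:7]=[CH-:4])[OH:8]`.

The saddle point for this ring opening, and the minima on either side of it, were optimised at B3LYP-D3(BJ)/def2-SVP; every other level discussed below is a single point on those geometries. Two questions are open. How high is the barrier for moving H5 across to O8 while the ring is cleaved? And how far does that number depend on the level at which the energy is evaluated? As to conventions, the level is B3LYP-D3(BJ)/def2-SVP in the gas phase and the energies are given in electronic energy, unless something else is named; a barrier is counted from the minimum at the reactant end of the path.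

The shifts are taken up ahead of the absolute values, starting with the level that keeps the basis set of the optimisation. For this saddle point, going from B3LYP-D3(BJ)/def2-SVP to B3LYP/def2-SVP//B3LYP-D3(BJ)/def2-SVP, in electronic energy in the gas phase, moves the barrier, counted from the minimum at the reactant end of the path, by 0.6 kcal/mol, which counts as about the same. The other level has a name that differs in both of its parts, and here going from B3LYP-D3(BJ)/def2-SVP to ωB97M-V/def2-TZVP//B3LYP-D3(BJ)/def2-SVP, in electronic energy in the gas phase, moves the barrier, counted from the minimum at the reactant end of the path, by 0.7 kcal/mol, which counts as about the same.

What is shown concerns these three levels and this one saddle point, and nothing beyond them is claimed. For the barriers themselves, in the same order of levels, on the geometries optimised at B3LYP-D3(BJ)/def2-SVP, the saddle point's and those of the minima on both sides, the barrier in electronic energy above the minimum at the reactant end of the path in the gas phase comes to 85.5 kcal/mol at B3LYP-D3(BJ)/def2-SVP, 86.1 kcal/mol at B3LYP/def2-SVP and 86.3 kcal/mol at ωB97M-V/def2-TZVP.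

The energy of the open-chain product against the ring is a separate matter. At the geometry's own level the calculation finds a reaction energy in electronic energy between the minima at the two ends of the path at B3LYP-D3(BJ)/def2-SVP in the gas phase that comes to 50.9 kcal/mol. The second level yields a reaction energy in electronic energy between the minima at the two ends of the path at B3LYP/def2-SVP//B3LYP-D3(BJ)/def2-SVP in the gas phase that comes to 50.2 kcal/mol. The third level returns a reaction energy in electronic energy between the minima at the two ends of the path at ωB97M-V/def2-TZVP//B3LYP-D3(BJ)/def2-SVP in the gas phase that comes to 54.3 kcal/mol.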